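Which bonds have to be made and which have to be given up, atom by atom? Read them off the reaction: `C[C:7](C)=[C:2]=O.CC(C)OC[C:5]#[CH:3]>>CC(C)OC[C:5]1=[CH:3][C:2](=O)[C:7]1(C)C`. As drawn, from left to right, this step is a [2+2] cycloaddition of a ketene with an alkyne to a cyclobutenone. Two bonds form: C7-C5 and C2-C3. And what is gone? You will find no bond in the drawing that breaks outright. C7-C2 drops to a single bond, and C3-C5 goes from a triple bond to a double bond. Now take the molecules one at a time. On the left you have two of them. The ketene carries two methyl groups on C7, and its middle carbon, C2, has a double bond to C7 and a double bond to oxygen. The alkyne is terminal: C3 bears one hydrogen. What does C5 bear? A methylene group, which leads through an ether oxygen to an isopropyl group. On the right you have a single molecule, and its ring has four atoms. Which atom is the carbonyl carbon of that ring? It is C2, bonded to C3 and to C7. Which ring atoms carry the substituents? C7 has the two methyl groups, and C5 has the ether side chain.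

The geometries come from B3LYP-D3(BJ)/def2-SVP and stay the same at both levels; the comparison is of electronic energies in the gas phase; a reaction energy is the difference between the separate, relaxed molecules of the two sides. The reaction energy of this step is -48.3 kcal/mol at B3LYP-D3(BJ)/def2-SVP, -41.0 kcal/mol at B3LYP-D3(BJ)/def2-TZVP; the shift is +7.3 kcal/mol. Within the class, over 76 counted steps, the shift has a median of +7.1 kcal/mol, eight of ten from +5.9 kcal/mol to +8.0 kcal/mol; this step, one of those counted, lies inside that span. Given a further step of the class, the class's rule gives its reaction energy at B3LYP-D3(BJ)/def2-TZVP as the one at B3LYP-D3(BJ)/def2-SVP plus 7.1 kcal/mol, with a margin of 1.2 kcal/mol (how far the span above reaches from its median); that margin is on the change of level alone. This step by the rule: -48.3 kcal/mol plus 7.1 kcal/mol comes to -41.2 kcal/mol; at B3LYP-D3(BJ)/def2-TZVP the calculation gives -41.0 kcal/mol, a gap of 0.2 kcal/mol, inside the margin.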